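Start with what the drawing itself shows: `F[C:1]([CH:9]=[CH2:3])=[CH2:7].O=C1CC[CH:6]=[C:2]1Br>>O=C1CC[C@H:6]2[CH2:3][CH:9]=[C:1](F)[CH2:7][C@@:2]12Br`. The diene `[CH2:3]=[CH:9][C:1](=[CH2:7])F` carries fluorine on C1, one of its inner carbons. The dienophile `O=C1CC[CH:6]=[C:2]1Br` carries bromine on C2, and C2 stands next to the ketone carbon of a five-membered ring. Two bonds form, C3-C6 and C7-C2, and a new six-membered ring closes. The one change swaps the fluorine on C1 for a trifluoromethyl group, giving the diene `[CH2:3]=[CH:9][C:1](=[CH2:7])C(F)(F)F`. C1 itself takes on no new partner, but it stands next to C7, which does.

What should that swap do to the barrier? The forecaster reasoned that the diene's donation into the dienophile would govern the barrier. Fluorine was expected to have only a mild net effect, its lone pairs offsetting its inductive pull. The trifluoromethyl group should deplete the diene of electron density, with no lone pairs to compensate. The forecaster argued that its size should also get in the way of C7 as it approaches C2. The forecaster concluded that the fluoro member should have the lower barrier, and that the inner position of the group would keep the gap moderate.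

Unless something else is named, an energy here is an electronic energy at ωB97M-V/def2-TZVP on geometries from B3LYP-D3(BJ)/def2-SVP in the gas phase, and a barrier is counted from the separated molecules. The blind forecast that the fluoro member would have the lower barrier does not hold: the barrier in electronic energy above the separated molecules at ωB97M-V/def2-TZVP//B3LYP-D3(BJ)/def2-SVP in the gas phase for the fluoro member, 20.8 kcal/mol, is higher than that for the trifluoromethyl member, 18.4 kcal/mol. The size of the gap comes next: the blind forecast of 2.5 kcal/mol for the gap by which the fluoro member would lie below the other, both barriers taken in electronic energy above the separated molecules at ωB97M-V/def2-TZVP//B3LYP-D3(BJ)/def2-SVP in the gas phase, came out 4.9 kcal/mol too large. What, then, is the bare separation? The barrier in electronic energy above the separated molecules at ωB97M-V/def2-TZVP//B3LYP-D3(BJ)/def2-SVP in the gas phase of the trifluoromethyl member lies 2.4 kcal/mol below that of the fluoro member.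

What has to be known next is how far each forming bond has come at each transition state. Bond orders are Wiberg bond orders in the IAO basis, at B3LYP-D3(BJ)/def2-SVP. Where on the path do the two transition states stand? The transition state is early in both members.

The changed group stands next to C7. The bond to ask about is C7-C2, set against C3-C6 at the other end of the diene. C3-C6 is further along than C7-C2 at the transition state of the fluoro member. Turning to the other diene, at the transition state of the trifluoromethyl member, C7-C2 is less advanced than C3-C6. Do the shares of change differ between the members? The two members are about the same in the mean share of their change in bond order that the two forming bonds have made, the share of its change in bond order that C3-C6 has made and the share of its change in bond order that C7-C2 has made, all at the transition state.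

That leaves the balance between the two bonds: how evenly do they change? The synchronicity at the transition state of the trifluoromethyl member, 0.72, is larger than that at the transition state of the fluoro member, 0.65. And where does the step end? The reaction energy in electronic energy between the separate, relaxed molecules of the two sides at ωB97M-V/def2-TZVP//B3LYP-D3(BJ)/def2-SVP in the gas phase for the trifluoromethyl member, -46.9 kcal/mol, is lower than that for the fluoro member, -44.0 kcal/mol. One question remains: how far does the effect on the barrier hang on the level? The barrier in electronic energy above the separated molecules at B3LYP-D3(BJ)/def2-SVP in the gas phase for the fluoro member, 13.3 kcal/mol, is higher than that for the trifluoromethyl member, 10.9 kcal/mol.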